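How far does the barrier of the step below differ from level to level when the optimised structures stay the same?

At the saddle point of `C[CH:6](C)[S:4][S@@:1](c1c(F)c(F)c(F)c(F)c1F)=[O:3]>>C[C:6](C)=[S:4].Fc1c(F)c(F)c([S:1][OH:3])c(F)c1F`, the bonds change in a ring of five atoms: C6, S4, S1, O3 and H6.

Read the left side atom by atom. C6 carries two methyl groups and H6, and it is bonded to S4. S4 is bonded to S1, and S1 carries O3 and a six-membered carbon ring with five fluorine atoms on it. On the right stand two molecules. In the first, `C[C:6](C)=[S:4]`, C6 keeps its two methyl groups and S4 is its only other partner. In the second, `[OH:3][S:1]c1c(F)c(F)c(F)c(F)c1F`, S1 keeps the fluorinated ring and O3, and the former H6 sits on O3. The drawings therefore demand three changes of partner. H6-O3 forms. H6-C6 breaks. S4-S1 breaks. Two further bonds change as drawn: C6-S4 rises to a double bond, and S1-O3 drops to a single bond.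

The step drawn here, read from left to right, is a syn elimination of a thiosulfinate over five centres, giving a thiocarbonyl compound and a sulfenic acid.

The saddle point and the minima on both sides were optimised at B3LYP-D3(BJ)/def2-SVP, and every other level in this answer is a single point on those structures. Three such single points stand open. What does each of them do to the barrier? How high is the barrier at each level? How large is the reaction energy at each?

Here the level is B3LYP-D3(BJ)/def2-SVP in the gas phase, energies are told in electronic energy and a barrier is measured from the reactant at its lowest located minimum, save where something else is named.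

The first single point keeps the functional of the optimisation and takes another basis set. There, from B3LYP-D3(BJ)/def2-SVP to B3LYP-D3(BJ)/6-31G(d)//B3LYP-D3(BJ)/def2-SVP the barrier, counted from the reactant at its lowest located minimum, rises by 4.1 kcal/mol; both barriers are in electronic energy in the gas phase. The other two single points change functional and basis set at once. For the first of this pair, from B3LYP-D3(BJ)/def2-SVP to ωB97M-V/def2-TZVP//B3LYP-D3(BJ)/def2-SVP the barrier, counted from the reactant at its lowest located minimum, rises by 11.8 kcal/mol; both barriers are in electronic energy in the gas phase. For the second, from B3LYP-D3(BJ)/def2-SVP to ωB97X-D/def2-TZVP//B3LYP-D3(BJ)/def2-SVP the barrier, counted from the reactant at its lowest located minimum, rises by 11.8 kcal/mol; both barriers are in electronic energy in the gas phase.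

Now the barriers themselves, in the same order, beginning with the level of the optimisation. The calculation gives a 15.3 kcal/mol barrier at B3LYP-D3(BJ)/def2-SVP in the gas phase, in electronic energy, above the reactant at its lowest located minimum. Next stands a 19.4 kcal/mol barrier at B3LYP-D3(BJ)/6-31G(d)//B3LYP-D3(BJ)/def2-SVP in the gas phase, in electronic energy, above the reactant at its lowest located minimum. The third entry is a 27.1 kcal/mol barrier at ωB97M-V/def2-TZVP//B3LYP-D3(BJ)/def2-SVP in the gas phase, in electronic energy, above the reactant at its lowest located minimum. The fourth entry is a 27.1 kcal/mol barrier at ωB97X-D/def2-TZVP//B3LYP-D3(BJ)/def2-SVP in the gas phase, in electronic energy, above the reactant at its lowest located minimum.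

What separates the reactant on the left from the two molecules on the right? The level of the optimisation yields a reaction energy of 6.0 kcal/mol at B3LYP-D3(BJ)/def2-SVP in the gas phase, in electronic energy, between the separate, relaxed molecules of the two sides. Next stands a reaction energy of 8.6 kcal/mol at B3LYP-D3(BJ)/6-31G(d)//B3LYP-D3(BJ)/def2-SVP in the gas phase, in electronic energy, between the separate, relaxed molecules of the two sides. The third entry is a reaction energy of 9.3 kcal/mol at ωB97M-V/def2-TZVP//B3LYP-D3(BJ)/def2-SVP in the gas phase, in electronic energy, between the separate, relaxed molecules of the two sides. The fourth entry is a reaction energy of 9.8 kcal/mol at ωB97X-D/def2-TZVP//B3LYP-D3(BJ)/def2-SVP in the gas phase, in electronic energy, between the separate, relaxed molecules of the two sides.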